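`Br[C:8]1=[CH:5][C@@H:2](c2ccccc2)[N:6]=[N:1][CH2:3]1`

How high is the barrier of this step, and which of its numbers should I quote?

Let us begin with the groups around the reacting atoms. C2 carries a phenyl group and is bonded to N6. C3 is a methylene carbon bonded to N1. Its neighbour C8 carries the bromine and is joined to C5 by a double bond. The step as drawn is `Br[C:8]1=[CH:5][C@@H:2](c2ccccc2)[N:6]=[N:1][CH2:3]1>>Br[C:8](/[CH:5]=[CH:2]\c1ccccc1)=[CH2:3].[N:6]#[N:1]`. As drawn, from left to right, this step is a retro-Diels-Alder loss of dinitrogen from a 3,6-dihydropyridazine to a diene.

Read the bonds off the two sides. C2-N6 breaks and C3-N1 breaks. C5-C8 drops to a single bond, C2-C5 rises to a double bond, and C8-C3 rises to a double bond. N1-N6 rises to a triple bond.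

What could one say with no computer at hand? The forecaster reasoned that the phenyl group and the bromine should cushion the ends of the breaking bonds. It reasoned that two carbon-nitrogen bonds must partly go before the nitrogen triple bond is fully gained, so a real barrier should remain. The forecaster also reasoned that dinitrogen should dominate the energy of reaction. It argued that two carbon-nitrogen bonds would be traded for a nitrogen triple bond and a new carbon-carbon pi bond, and that extended conjugation in the diene should add to the gain.

Now for numbers, and first a convention: energies are given in electronic energy at ωB97M-V/def2-TZVP//B3LYP-D3(BJ)/def2-SVP in the gas phase, unless something else is named, and a barrier is counted from the reactant at its lowest located minimum. On that footing, the calculation gives a barrier of 13.6 kcal/mol in electronic energy above the reactant at its lowest located minimum at ωB97M-V/def2-TZVP//B3LYP-D3(BJ)/def2-SVP in the gas phase. The blind forecast of 27.0 kcal/mol for the barrier in electronic energy above the reactant at its lowest located minimum at ωB97M-V/def2-TZVP//B3LYP-D3(BJ)/def2-SVP in the gas phase was 13.4 kcal/mol too high.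

That is one barrier of several, so let us walk through the kinds of energy. With the zero-point term included, the step has a barrier of 11.7 kcal/mol in electronic energy with zero-point energy above the reactant at its lowest located minimum at ωB97M-V/def2-TZVP//B3LYP-D3(BJ)/def2-SVP in the gas phase. Passing to enthalpy, the same saddle point shows a barrier of 11.8 kcal/mol in enthalpy above the reactant at its lowest located minimum at ωB97M-V/def2-TZVP//B3LYP-D3(BJ)/def2-SVP in the gas phase. The harmonic treatment of free energy brings a barrier of 12.0 kcal/mol in free energy (harmonic, 1 atm) above the reactant at its lowest located minimum at ωB97M-V/def2-TZVP//B3LYP-D3(BJ)/def2-SVP in the gas phase. Treating the low modes after Grimme brings a barrier of 11.7 kcal/mol in free energy (low modes after Grimme, 1 atm) above the reactant at its lowest located minimum at ωB97M-V/def2-TZVP//B3LYP-D3(BJ)/def2-SVP in the gas phase.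

The standard state of a free energy for dissolved species is the reference concentration to which every species is referred. On the molar standard state, the harmonic treatment shows a barrier of 12.0 kcal/mol in free energy (harmonic, 1 M) above the reactant at its lowest located minimum at ωB97M-V/def2-TZVP//B3LYP-D3(BJ)/def2-SVP in the gas phase. The Grimme treatment on that standard state shows a barrier of 11.7 kcal/mol in free energy (low modes after Grimme, 1 M) above the reactant at its lowest located minimum at ωB97M-V/def2-TZVP//B3LYP-D3(BJ)/def2-SVP in the gas phase.

From where is the count made? The path offers its own starting point, and from there the step has a barrier of 13.6 kcal/mol in electronic energy above the minimum at the reactant end of the path at ωB97M-V/def2-TZVP//B3LYP-D3(BJ)/def2-SVP in the gas phase.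

And where does the step lead? The path ends in a -37.8 kcal/mol reaction energy in electronic energy between the minima at the two ends of the path at ωB97M-V/def2-TZVP//B3LYP-D3(BJ)/def2-SVP in the gas phase. The step also shows a -34.0 kcal/mol reaction energy in electronic energy between the minima at the two ends of the path at B3LYP-D3(BJ)/def2-SVP in the gas phase. The count further yields a -36.3 kcal/mol reaction energy in electronic energy between the separate, relaxed molecules of the two sides at ωB97M-V/def2-TZVP//B3LYP-D3(BJ)/def2-SVP in the gas phase. The blind forecast of -50.0 kcal/mol for the reaction energy in electronic energy between the separate, relaxed molecules of the two sides at ωB97M-V/def2-TZVP//B3LYP-D3(BJ)/def2-SVP in the gas phase was 13.7 kcal/mol too low.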